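Start with the groups around the reacting atoms in `C[S@:2](=O)[O:6][CH2:8][C:4]#[C:9]c1cccc(C#N)c1>>C[S@:2](=O)(=[O:6])[C:9](c1cccc(C#N)c1)=[C:4]=[CH2:8]`. On the left, S2 carries a methyl group and a doubly bonded oxygen, and its third partner is O6, joined by a single bond. O6 is bonded to C8, a methylene carbon with two hydrogens. C8 is bonded to the alkyne carbon C4, whose triple bond runs to C9. C9 carries the aryl ring, a benzene ring with a cyano group meta to the point of attachment. As drawn, from left to right, this step is a [2,3] rearrangement of a propargyl sulfinate to an allenyl sulfone. On the right stands an allene. Its substituted end, C9, carries that aryl ring and a methylsulfonyl group with S2 at its centre, and its other end, C8, is a bare methylene. One bond forms and one breaks as drawn. C9-S2 is the new bond, and it joins the two ends of the stretch S2, O6, C8, C4, C9. C8-O6 is lost, and O6 ends up with S2 as its only partner. O6-S2 rises to a double bond, which gives S2 two doubly bonded oxygens beside its methyl group and C9. C4-C8 rises to a double bond as well. C9-C4 is a triple bond in the reactant and a double bond in the product. C4 carries no hydrogen on either side, and in the product its only two neighbours are C8 and C9.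
All energies are electronic energies in the gas phase; a reaction energy is the difference between the reactant and the product, each at its lowest located minimum; both levels are run on one set of geometries, from B3LYP-D3(BJ)/def2-SVP. The reaction energy of this step is -7.7 kcal/mol at M06-2X/def2-TZVP, -11.3 kcal/mol at ωB97M-V/def2-TZVP; that is a shift of -3.6 kcal/mol. Within the class, over 78 counted steps, the shift has its median at -3.1 kcal/mol; -3.6 kcal/mol to -2.5 kcal/mol holds eight of ten; among those counted, this step lies at the lower end of that span. As to a further step of the class, the reaction energy at ωB97M-V/def2-TZVP is estimated as the one at M06-2X/def2-TZVP less 3.1 kcal/mol, allowing 0.6 kcal/mol (how far that span reaches from its median); what the margin covers is the shift's spread among the counted steps, not the error of either level. Applied to this step, the rule turns -7.7 kcal/mol into -10.8 kcal/mol (less 3.1 kcal/mol); at ωB97M-V/def2-TZVP the calculation gives -11.3 kcal/mol; the two values lie 0.5 kcal/mol apart, inside the margin.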